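On seeing `FC(F)[CH2:3][OH:7].FC(F)(F)c1cccc(C[CH:9]=[O:1])c1>>FC(F)[CH:3]=[O:7].FC(F)(F)c1cccc(C[CH2:9][OH:1])c1`, the forecaster thought of the difluoromethyl group on C3.

As drawn, from left to right, this step is an uncatalysed transfer of two hydrogens from an alcohol to a carbonyl group.

Partner A is `[OH:7][CH2:3]C(F)F`, which bears H7, C3, O7 and H3, and partner B is `[O:1]=[CH:9]Cc1cccc(C(F)(F)F)c1`, which bears O1 and C9. Read off the drawing, H3 travels from C3 to C9, and H7 travels from O7 to O1. H3-C3 and O7-H7 break. H3-C9 and H7-O1 form. C3-O7 rises to a double bond, and C9-O1 drops to a single bond.

What should the fluorines do to this exchange? The forecaster reasoned that the difluoromethyl group would pull electron density away from C3. It argued that H3 would then be given up less willingly than from a plain alkyl alcohol. The forecaster expected the new aldehyde to be destabilised by its neighbouring fluorines. On the other side, the arylmethyl group and the remote trifluoromethyl group should help the carbonyl carbon somewhat. The net balance should still be uphill, and an uncatalysed step of that sort should need a barrier to match. The forecaster inferred its height from that balance.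

What should the changing bonds look like at the top? An uphill step should push the transition state toward the product side. H3-C9 should then be fairly short already, and O7-H7 should be clearly stretched. The forecaster concluded that the transition state would be late.

How does the step look in the calculation? Unless something else is named, barriers are counted from the complex of the two partners and given in free energy (low modes after Grimme, 1 atm), in the gas phase, at ωB97M-V/def2-TZVP//B3LYP-D3(BJ)/def2-SVP. The path runs in one stage. Taken whole, the reaction comes with a reaction energy of 11.2 kcal/mol in free energy (low modes after Grimme, 1 atm) between the minima at the two ends of the path at ωB97M-V/def2-TZVP//B3LYP-D3(BJ)/def2-SVP in the gas phase.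

The climb itself comes out as a 36.5 kcal/mol barrier in free energy (low modes after Grimme, 1 atm) above the complex of the two partners at ωB97M-V/def2-TZVP//B3LYP-D3(BJ)/def2-SVP in the gas phase. The blind forecast of 38.0 kcal/mol for the barrier in free energy (low modes after Grimme, 1 atm) above the complex of the two partners at ωB97M-V/def2-TZVP//B3LYP-D3(BJ)/def2-SVP in the gas phase was 1.5 kcal/mol too high, which counts as a hit.

Where does H3 stand at the top? The optimised structure has an H3-C9 distance of 1.36 Å at the transition state. The forecast of 1.35 Å for H3-C9 was 0.01 Å too short, which counts as a hit. That contact ends at an H3-C9 distance of 1.11 Å at the product end of the path. On the side of C3 the path opens with an H3-C3 distance of 1.11 Å at the reactant end of the path and reaches an H3-C3 distance of 1.34 Å at the transition state.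

And H7, the hydrogen on oxygen? Its path opens with an O7-H7 distance of 0.97 Å at the reactant end of the path. The computed saddle point has an O7-H7 distance of 1.26 Å at the transition state. The forecast of 1.15 Å for O7-H7 was 0.11 Å too short. On the receiving oxygen the structure has an H7-O1 distance of 1.13 Å, and the path closes with an H7-O1 distance of 0.97 Å at the product end of the path.

Which way does charge run between the partners? By bond order is meant the Wiberg bond order in the IAO basis, by charge the IAO charge, at B3LYP-D3(BJ)/def2-SVP. Among the frontier orbitals, the gap from the HOMO of partner A to the LUMO of partner B at B3LYP-D3(BJ)/def2-SVP, 6.5 eV, is smaller than the gap from the HOMO of partner B to the LUMO of partner A at B3LYP-D3(BJ)/def2-SVP, 8.6 eV. At the top of the climb, partner A has given up 0.16 e of charge at the transition state, and partner B has taken up 0.16 e of charge at the transition state. The two reacting carbons open the path as C3 with a charge of -0.05 e at the reactant end of the path and C9 with a charge of 0.29 e. The saddle structure then shows C3 with a charge of 0.10 e at the transition state and C9 with a charge of 0.16 e.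

What remains of each bond at the top? H3 shows an H3-C9 bond order of 0.45 and an H3-C3 bond order of 0.47. H7 shows an H7-O1 bond order of 0.50 and an O7-H7 bond order of 0.37. The two carbon-oxygen links stand at a C3-O7 bond order of 1.35 and a C9-O1 bond order of 1.30.

The last question is where on the path the saddle point lies. H3-C9 stands at 49% of its change in bond order, and H3-C3 stands at 50% of its change in bond order. H7-O1 stands at 56% of its change in bond order, and O7-H7 stands at 56% of its change in bond order. On average the four forming and breaking bonds stand at 53% of their change in bond order, and the calculation assigns a synchronicity of 0.96 at the transition state. The blind forecast that the transition state would be late does not hold: the saddle point is central.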